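The cyclopentyl member is `C1CCC(C[S@@H+:3][SiH2-:2])C1>>C1CCC(C[S:3][SiH3:2])C1`, and the 4-fluorophenyl member is `Fc1ccc(C[S@H+:3][SiH2-:2])cc1>>Fc1ccc(C[S:3][SiH3:2])cc1`.

Taken from left to right as drawn, each of the two reactions is a shift of a hydrogen from sulfur to silicon in the Lewis adduct of a silylene with a single thiol molecule, the second half of the insertion into the S-H bond, computed in the gas phase.

One group is changed between the two structures: a saturated ring of five carbons in the cyclopentyl member stands where the 4-fluorophenyl member has a ring of six carbons with fluorine on the carbon opposite the point of attachment. On the left-hand side of each reaction, S3 bears a formal positive charge and is bonded to a methylene carbon, to Si2 and to H3, while Si2 bears a formal negative charge and two hydrogens of its own. On the right-hand side stands a neutral molecule with no formal charges, in which S3 is bonded to the methylene carbon and to Si2, and Si2 bears three hydrogens, the former H3 among them. In both reactions the new bond is Si2-H3, and S3-H3 is lost. The changed group sits on neither of the atoms S3 and Si2, nor on H3. The atom next to S3 is the methylene carbon, and the ring is attached to that carbon, one atom removed from S3 and two atoms removed from Si2, on the left-hand side and on the right-hand side alike.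

The reaction energies compared are electronic ones, for the gas phase; one definition serves both members: right-hand side less left-hand side, taken between the reactant and the product, each at its lowest located minimum; lower means further towards the negative; at 1.0 kcal/mol or less apart, two reaction energies are too close to call; the same structures, those optimised at B3LYP-D3(BJ)/def2-SVP, are used at both levels.

Taken at B3LYP-D3(BJ)/def2-SVP, the reaction energy is -42.3 kcal/mol in the cyclopentyl member's case and -43.7 kcal/mol in the 4-fluorophenyl member's: the 4-fluorophenyl member is lower in reaction energy by 1.4 kcal/mol.

At ωB97M-V/def2-TZVP the cyclopentyl member shows a reaction energy of -43.8 kcal/mol, the 4-fluorophenyl member one of -45.6 kcal/mol; the 4-fluorophenyl member's reaction energy is the lower of the two, by 1.8 kcal/mol.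

The 4-fluorophenyl member's reaction energy less the cyclopentyl member's equals the energy of an exchange on paper, in which the 4-fluorophenyl member's reaction runs forwards and the cyclopentyl member's backwards.

The shifts from B3LYP-D3(BJ)/def2-SVP to ωB97M-V/def2-TZVP are -1.5 kcal/mol (the cyclopentyl member) and -1.9 kcal/mol (the 4-fluorophenyl member): the difference goes from -1.4 kcal/mol to -1.8 kcal/mol, a change of 0.4 kcal/mol.

For 123 counted pairs from 117 reactions of the class, a reaction energy shifts by 1.4 kcal/mol in the median, a difference by 0.4 kcal/mol (sizes only); eight in ten differences change by 0.7 kcal/mol at most; a lower member is named at B3LYP-D3(BJ)/def2-SVP in 60 pairs; at ωB97M-V/def2-TZVP that member stays lower in 49, gives way in none, and the call is too close in 11; this pair was itself counted for the class.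

If a further pair from the class is to be judged, take the difference as it stands at B3LYP-D3(BJ)/def2-SVP and use that value at ωB97M-V/def2-TZVP: eight pairs out of ten stay within 0.7 kcal/mol; in 49 of the 60 ranked pairs the lower member stays the same; single reaction energies are shifted at least twice as much, 1.4 kcal/mol against 0.4 kcal/mol in the median; whether either level is right in itself, these counts do not say.

For this pair the rule is off by 0.4 kcal/mol, a miss within the 0.7 kcal/mol that covers eight pairs in ten; at B3LYP-D3(BJ)/def2-SVP as at ωB97M-V/def2-TZVP, the lower reaction energy belongs to the 4-fluorophenyl member.

How often such an estimate holds was counted on some computed cases of the class; for further cases it may hold less often.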